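Bonds to break in `CC(C)[C@:7]1(C)[O:5][O:9][O:2][CH2:1]1>>[O+:2]([O-:9])=[CH2:1].CC(C)[C:7](C)=[O:5]`: C1-C7 and O9-O5, and no bond forms between atoms that start apart. The step drawn here, read from left to right, is a cycloreversion of a primary ozonide to a carbonyl oxide and a carbonyl compound. The reactant `CC(C)[C@@:7]1(C)[CH2:1][O:2][O:9][O:5]1` is a five-membered ring of two carbons and three oxygens, with the oxygens as a chain O5, O9, O2 between C7 and C1. C1 is a methylene carbon. C7 is a stereocentre and carries a methyl group and an isopropyl group. C1-O2 rises to a double bond in `[CH2:1]=[O+:2][O-:9]`, the carbonyl oxide, where O2 has the formal positive charge and the terminal O9 the formal negative one. O5-C7 rises to a double bond in the ketone `C[C:7](=[O:5])C(C)C`, and C7 is no longer a stereocentre. One level serves throughout, B3LYP-D3(BJ)/def2-SVP, and the energies are electronic; barriers are heights above the reactant at its lowest located minimum; no structure was relaxed in a solvent model: each such model acts on the gas-phase geometries as they are. For this step the calculation gives a barrier of 18.8 kcal/mol in the gas phase and of 15.5 kcal/mol in a conductor-like polarizable continuum model of acetonitrile; the shift with the change of medium is -3.3 kcal/mol. Among the steps counted for the class, 32 in all, the median shift of the barrier is -3.1 kcal/mol; eight of ten lie between -3.6 kcal/mol and -2.4 kcal/mol; this step belongs to those counted and lies within that span. For a further step that belongs to this class, to get the barrier in the conductor-like model of acetonitrile, take 3.1 kcal/mol off the one in the gas phase; the margin on that is 0.7 kcal/mol (so far does the span reach from its median); that margin is on the change of medium alone. This step's barrier by the rule is 18.8 kcal/mol less 3.1 kcal/mol, which is 15.7 kcal/mol; the barrier computed in the conductor-like model of acetonitrile is 15.5 kcal/mol, and that leaves 0.2 kcal/mol, inside the margin; without the 3.1 kcal/mol of the rule the gap is 3.3 kcal/mol.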